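`C[O:8][N:4](O)[C@@H:5](C)[O:3]C`

Let us begin with what the drawing gives us. N4 carries a hydroxyl group and a methoxy group through O8, and it is joined to C5. C5 carries a methyl group, a hydrogen and a methoxy group through O3. We write the step as `C[O:8][N:4](O)[C@@H:5](C)[O:3]C>>C[O:8][C@@H:5](C)[N:4](O)[O:3]C`. N4-O8 and C5-O3 break; N4-O3 and C5-O8 form. So the two methoxy groups trade places across the link between N4 and C5. At the transition state the reacting atoms form a ring of four atoms.

What should we expect from these structures alone? The forecaster reasoned that the two halves of the exchange would differ. Losing O3 from C5 should leave positive character at C5 that the lone pair on N4 could help to carry. The forecaster mistakenly held that losing O8 from N4 would put positive character on nitrogen with nothing to stabilise it, when in fact the hydroxyl group on N4 can stabilise it by π donation. The forecaster expected C5-O3 to change before C5-O8, which should close only once C5 had become substantially cationic. The forecaster pictured a path in two stages under one saddle: C5-O3 would lengthen as O3 slid toward N4, and then O8 would complete its move to C5. The transition state should lie near the middle of the path. The forecaster reasoned that a four-centre exchange would partly break two strong bonds (a mistake for N4-O8, since an N-O single bond is weak) while the new ones were only partly formed, and that the lone pair would lower that cost without removing it.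

Now we walk the path from the reactant end. For the energies on the board, unless something else is named, an energy here is an electronic energy at B3LYP-D3(BJ)/def2-SVP in the gas phase, and a barrier is counted from the minimum at the reactant end of the path. For the bonds, the bond orders are of Wiberg's kind, in the IAO basis. Our eye goes to O8 and O3 and their distances to N4 and C5. At 26% of the stretch of the path in which the bonds change the electronic energy at B3LYP-D3(BJ)/def2-SVP in the gas phase is 48.1 kcal/mol above the minimum at the reactant end of the path, with N4-O3 at 2.18 Å (bond order 0.08), C5-O8 at 2.13 Å (0.08), N4-O8 at 1.89 Å (0.61), C5-O3 at 1.64 Å (0.76).

Where does the transition state lie? The transition state comes at 50% of the stretch of the path in which the bonds change. The blind forecast that the transition state would be central holds: the four forming and breaking bonds have made 51% of their change in bond order at the transition state, on average: by that measure (under 40% early, over 60% late) it is central; where it lies on the way, in per cent of the stretch, is another measure.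

How high is the barrier? The calculation gives an 80.9 kcal/mol barrier in electronic energy above the minimum at the reactant end of the path at ωB97M-V/def2-TZVP//B3LYP-D3(BJ)/def2-SVP in the gas phase. Beside it stands a 71.4 kcal/mol barrier in electronic energy above the minimum at the reactant end of the path at B3LYP-D3(BJ)/def2-SVP in the gas phase. The blind forecast of 42.0 kcal/mol for the barrier in electronic energy above the minimum at the reactant end of the path at B3LYP-D3(BJ)/def2-SVP in the gas phase came out 29.4 kcal/mol too low.

Do the bonds change together or one after the other? Along the path N4-O3 lags behind N4-O8. Now the sequence at C5. The blind forecast that C5-O3 would change before C5-O8 along the path has the numbers leaning in its favour: the bond orders early on the path put C5-O3 ahead, though not by enough on every measure for a firm call.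

How many stages does the path have? The forecast that the path would run in two stages does not hold: the path runs in one stage.

We follow O8 to C5 and O3 to N4. At 99% of the stretch of the path in which the bonds change the electronic energy at B3LYP-D3(BJ)/def2-SVP in the gas phase is 20.3 kcal/mol above the minimum at the reactant end of the path, with N4-O3 at 1.69 Å (bond order 0.78), C5-O8 at 1.41 Å (0.96), N4-O8 at 2.29 Å (0.05), C5-O3 at 2.32 Å (0.01). At 99% of that stretch the path is not yet at its end: the energy there lies 16.1 kcal/mol above the minimum at the product end of the path. The step carries a reaction energy of 4.2 kcal/mol in electronic energy between the minima at the two ends of the path at B3LYP-D3(BJ)/def2-SVP in the gas phase.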